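`COC[C:3](=[O:9])[N:1](C)[SiH:8](C)C`

Notes to self, reading the drawing. N1 is an amide nitrogen with three partners: a methyl group, the carbonyl carbon C3 and the silicon Si8. Si8 carries two methyl groups and one hydrogen besides N1. C3 holds a double bond to O9 and a methoxymethyl group, attached through that group's methylene carbon. The step as drawn: `COC[C:3](=[O:9])[N:1](C)[SiH:8](C)C>>COC/[C:3]([O:9][SiH:8](C)C)=[N:1]\C`. The step drawn here, read from left to right, is a 1,3-shift of a silyl group from nitrogen to oxygen.

Left-hand molecule: an open-chain, neutral amide of methoxyacetic acid with a dimethylsilyl group on its nitrogen. Right-hand molecule: its neutral isomer, a silyl imidate, also open-chain. New on the product side is Si8-O9; gone is Si8-N1. That makes one bond formed and one broken, both at silicon. In the atoms between them, N1-C3 rises to a double bond and C3-O9 drops to a single bond. On the right, O9 is the two-coordinate link between C3 and Si8, and it has lost its carbonyl character. N1 is now an imine nitrogen with two partners, C3 and its methyl group. C3 is bonded to N1, O9 and the methylene carbon.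

A reaction energy is the difference between the reactant and the product, each at its lowest located minimum; the geometries come from B3LYP-D3(BJ)/def2-SVP and stay the same at both levels; electronic energies in the gas phase are used throughout. This step's reaction energy is 5.8 kcal/mol at B3LYP-D3(BJ)/def2-SVP and 4.3 kcal/mol at ωB97M-V/def2-TZVP, a shift of -1.5 kcal/mol. For this class (198 counted steps), the shift has its median at -1.7 kcal/mol; -2.9 kcal/mol to -1.3 kcal/mol holds eight of ten; among those counted, this step lies inside that span. For a further step of this class, its reaction energy at B3LYP-D3(BJ)/def2-SVP less 1.7 kcal/mol stands for the one at ωB97M-V/def2-TZVP, usually to within 1.2 kcal/mol, that span's farthest reach from its median; it is the shift's spread that the margin measures: how near either level comes to the true value is another matter. On this step: 5.8 kcal/mol less 1.7 kcal/mol gives 4.1 kcal/mol; the value computed at ωB97M-V/def2-TZVP is 4.3 kcal/mol; the difference, 0.2 kcal/mol, is inside the margin.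

How often such an estimate holds was counted on some computed cases of the class; for further cases it may hold less often.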